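In `CC(=O)[CH:5]=[N+:2]=[N-:9]` a carbonyl group bearing a methyl group sits on C5, and a single hydrogen sits beside it. C5 is joined to N2, and N2 to the end atom N9. In `Fc1ccccc1C[C:7]#[CH:6]` the end carbon C6 carries a hydrogen. Its neighbour C7 carries a methylene group, which leads to a benzene ring with a fluorine on the ring carbon next door.

The step as drawn is `CC(=O)[CH:5]=[N+:2]=[N-:9].Fc1ccccc1C[C:7]#[CH:6]>>CC(=O)[C@@H:5]1[N:2]=[N:9][C:7](Cc2ccccc2F)=[CH:6]1`.

The step drawn here, read from left to right, is a 1,3-dipolar cycloaddition of a diazo compound to an alkyne.

Which bonds have to change? Two new bonds form, C5-C6 and N9-C7. C5-N2 drops to a single bond. C6-C7 is drawn triple on the left and double on the right. The product has a ring of five atoms: C5, N2, N9, C7 and C6. C5 now holds a hydrogen, the carbonyl group, N2 and C6.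

How high is the saddle point on the way to that ring? And what becomes of that figure when the kind of energy changes?

The setting, unless another is named: electronic energy, ωB97M-V/def2-TZVP//B3LYP-D3(BJ)/def2-SVP, the gas phase, with a barrier measured from the complex of the two partners.

The calculation finds a 23.5 kcal/mol barrier at ωB97M-V/def2-TZVP//B3LYP-D3(BJ)/def2-SVP in the gas phase, in electronic energy, above the complex of the two partners. That is the starting figure for every comparison below.

What does zero-point energy do to it? The corrected figure is a 23.6 kcal/mol barrier at ωB97M-V/def2-TZVP//B3LYP-D3(BJ)/def2-SVP in the gas phase, in electronic energy with zero-point energy, above the complex of the two partners. The same question can be put at the geometry level of theory: at B3LYP-D3(BJ)/def2-SVP in the gas phase, electronic energy with zero-point energy in place of electronic energy moves the barrier, counted from the complex of the two partners, by 0.1 kcal/mol: the two values count as about the same.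

What happens in enthalpy? The saddle point then stands at a 22.6 kcal/mol barrier at ωB97M-V/def2-TZVP//B3LYP-D3(BJ)/def2-SVP in the gas phase, in enthalpy, above the complex of the two partners. At the geometry level the answer runs alike in form: at B3LYP-D3(BJ)/def2-SVP in the gas phase, enthalpy in place of electronic energy moves the barrier, counted from the complex of the two partners, by 0.9 kcal/mol: the two values count as about the same.

The next question concerns free energy. The free energy of activation is the enthalpy of activation minus the temperature times the entropy of activation. With every mode treated as harmonic, the step has a 24.9 kcal/mol barrier at ωB97M-V/def2-TZVP//B3LYP-D3(BJ)/def2-SVP in the gas phase, in free energy (harmonic, 1 atm), above the complex of the two partners. For the geometry level, at B3LYP-D3(BJ)/def2-SVP in the gas phase, free energy (harmonic, 1 atm) in place of electronic energy raises the barrier, counted from the complex of the two partners, by 1.4 kcal/mol.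

Does the treatment of the low modes change the answer? Handled after Grimme, they give a 24.6 kcal/mol barrier at ωB97M-V/def2-TZVP//B3LYP-D3(BJ)/def2-SVP in the gas phase, in free energy (low modes after Grimme, 1 atm), above the complex of the two partners. For the geometry level, at B3LYP-D3(BJ)/def2-SVP in the gas phase, free energy (low modes after Grimme, 1 atm) in place of electronic energy raises the barrier, counted from the complex of the two partners, by 1.1 kcal/mol.

One choice remains, the standard state. For the harmonic treatment, the new standard state gives a 24.9 kcal/mol barrier at ωB97M-V/def2-TZVP//B3LYP-D3(BJ)/def2-SVP in the gas phase, in free energy (harmonic, 1 M), above the complex of the two partners. For the treatment after Grimme, it gives a 24.6 kcal/mol barrier at ωB97M-V/def2-TZVP//B3LYP-D3(BJ)/def2-SVP in the gas phase, in free energy (low modes after Grimme, 1 M), above the complex of the two partners.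

Where does the step lead?

The step has a -44.7 kcal/mol reaction energy at ωB97M-V/def2-TZVP//B3LYP-D3(BJ)/def2-SVP in the gas phase, in electronic energy, between the minima at the two ends of the path.

It also shows a -41.2 kcal/mol reaction energy at B3LYP-D3(BJ)/def2-SVP in the gas phase, in electronic energy, between the minima at the two ends of the path.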